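Notes to self on `c1cc[c:8]([CH-:9][O:2][CH2:6][CH:4]=[CH2:5])cc1>>c1cc[c:8]([C@@H:9]([CH2:5][CH:4]=[CH2:6])[O-:2])cc1`, reading the drawing before anything else.

C9 carries the formal negative charge in `[CH2:5]=[CH:4][CH2:6][O:2][CH-:9][c:8]1ccccc1`. It has a hydrogen, the phenyl ring through C8, and the ether oxygen O2. On the other side of O2 sits an allyl group: the methylene C6, then C4, then the terminal methylene C5, with the double bond drawn between C4 and C5. In `[CH2:6]=[CH:4][CH2:5][C@@H:9]([O-:2])[c:8]1ccccc1` the negative charge is on O2, which is now bonded only to C9, and C9 has become a stereocentre bearing the phenyl ring, O2, a hydrogen and the allyl chain.

Bond bookkeeping from the two drawings: C5-C9 forms, C6-O2 breaks. The allyl group is turned end for end, so C5-C4 drops to a single bond and C4-C6 rises to a double bond. The atoms involved, C9, O2, C6, C4 and C5, make a ring of five atoms at the transition state.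

Questions to carry along the path. Where in the stretch of bond changes does the transition state lie? How high is the barrier? Do the new carbon-carbon bond and the breaking carbon-oxygen bond change as one event, or one after the other?

Conventions, once: by bond order is meant the Wiberg bond order in the IAO basis, by charge the IAO charge. Also, unless something else is named, an energy here is an electronic energy at B3LYP-D3(BJ)/def2-SVP in the gas phase, and a barrier is counted from the minimum at the reactant end of the path.

Start at the reactant end and look at how long the two key contacts are there. The calculation gives that 1% into the stretch of the path in which the bonds change, the electronic energy at B3LYP-D3(BJ)/def2-SVP in the gas phase stands at 1.2 kcal/mol above the minimum at the reactant end of the path; C5-C9 is 2.95 Å long (bond order 0.07), C6-O2 is 1.47 Å long (0.89).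

Now the location of the top. In the calculation, the transition state comes at 14% of the stretch of the path in which the bonds change. Also, judged by how far the bond changes have come, the transition state is early.

For the height of the climb the calculation gives a barrier of 3.2 kcal/mol in electronic energy above the minimum at the reactant end of the path at B3LYP-D3(BJ)/def2-SVP in the gas phase. A single-point energy on the same geometry gives a barrier of 8.1 kcal/mol in electronic energy above the minimum at the reactant end of the path at ωB97M-V/def2-TZVP//B3LYP-D3(BJ)/def2-SVP in the gas phase.

Past the top, the thing to check is where the allyl group stands relative to both of its partners, O2 and C9. Compare the two lengths and the two bond orders with those at the start. Around the middle of the stretch the calculation finds that 51% into the stretch of the path in which the bonds change, the electronic energy at B3LYP-D3(BJ)/def2-SVP in the gas phase stands at -10.4 kcal/mol above the minimum at the reactant end of the path; C5-C9 is 2.66 Å long (bond order 0.19), C6-O2 is 2.59 Å long (0.11).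

Is there a resting place anywhere in between? According to the calculation, the path runs in two stages through a single transition state, with no minimum between them.

That leaves the question of sequence, and the calculation puts it this way: along the path C6-O2 changes before C5-C9.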